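Let us put on the board what the forecaster could see, and what it could not see. It had the two structures, the list of bonds that change, the method and the medium, and the question. It had no energy, no length and no bond order from the calculation.

The reactant is `C/[C:3](C[C:5](=O)[NH:9]O)=[N:4]/N` and the product is `C[C:3]1([N:4](N)[NH:9]O)C[C:5]1=O`. We read the drawing together. C3 carries a methyl group, a double bond to N4 and a methylene group, and that methylene group leads on to the carbonyl carbon C5. N4 carries an amino group. C5 is bonded to N9, and N9 carries a hydrogen and a hydroxyl group. In the product C5-C3 forms, so a three-membered ring closes through C3, the methylene carbon and C5, with the carbonyl oxygen still on C5. N9-N4 forms as well. N9-C5 breaks. The double bond C3-N4 drops to a single bond. The four reacting atoms C3, N4, N9 and C5 make a four-membered ring at the transition state.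

Now the reasoning from the structures alone. The forecaster reasoned that N9-C5 is strengthened by delocalization of the nitrogen lone pair into the carbonyl group, and that it has to be given up with no outside nucleophile to help. It reasoned that closing a three-membered ring with the carbonyl carbon at one corner should be costly. The forecaster thought that the new nitrogen-nitrogen bond would be weak, since each nitrogen already has an electronegative neighbour. It expected no real help from the methyl, amino or hydroxyl groups. From all this the forecaster concluded that the product should lie above the reactant and that the barrier should be very large. It inferred that the transition state would be late, with the small ring close to shut. The forecaster pictured C5-C3 and N9-N4 as contacts that would stand only somewhat beyond their final lengths.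

We turn to the saddle point and begin with its geometry. The calculation gives lengths of 1.55 Å for C5-C3 and 1.99 Å for N9-N4 and 1.55 Å for N9-C5 at the transition state. For reference, the far end of the path has C5-C3 measuring 1.48 Å at the product end of the path and N9-N4 measuring 1.47 Å. The amide-like bond starts with N9-C5 measuring 1.37 Å at the reactant end of the path.

Lengths are one way to ask how far each bond has come, and bond orders are another. A word on definitions: the charges are IAO charges and the bond orders are of Wiberg's kind, in the IAO basis, at B3LYP-D3(BJ)/def2-SVP. In these terms C5-C3 has covered 83% of the way to its product bond order at the transition state, and N9-N4 has covered 46% of the way to its product bond order. For the bond that is given up, N9-C5 has covered 35% of the way to its product bond order. The calculation also finds a bond order of 1.00 for C3-N4. As for the sequence, along the path N9-C5 lags behind C5-C3, and along the path the bonds change in one stage. Over the whole set, on average the three forming and breaking bonds stand at 54% of their change in bond order at the transition state.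

What do the charges on the four ring atoms do on the way up? The carbonyl carbon goes from C5 with a charge of 0.40 e at the reactant end of the path to C5 with a charge of 0.34 e at the transition state. The hydrazone nitrogen goes from N4 with a charge of -0.18 e at the reactant end of the path to N4 with a charge of -0.05 e at the transition state.

Now we need the energies, and a convention comes with them: what follows is electronic energy at ωB97M-V/def2-TZVP on geometries from B3LYP-D3(BJ)/def2-SVP in the gas phase wherever nothing else is named, with each barrier counted from the minimum at the reactant end of the path. The calculation gives a barrier of 92.3 kcal/mol in electronic energy above the minimum at the reactant end of the path at ωB97M-V/def2-TZVP//B3LYP-D3(BJ)/def2-SVP in the gas phase. How much depends on the functional? The same saddle point gives a barrier in electronic energy above the minimum at the reactant end of the path in the gas phase of 87.9 kcal/mol at B3LYP-D3(BJ)/def2-SVP, 93.2 kcal/mol at M06-2X/def2-TZVP and 92.3 kcal/mol at ωB97M-V/def2-TZVP. Between the two minima the calculation gives a reaction energy of 64.5 kcal/mol in electronic energy between the minima at the two ends of the path at ωB97M-V/def2-TZVP//B3LYP-D3(BJ)/def2-SVP in the gas phase.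

With that on the board we go through the items one at a time. On the height of the barrier: the blind forecast of 68.0 kcal/mol for the barrier in electronic energy above the minimum at the reactant end of the path at ωB97M-V/def2-TZVP//B3LYP-D3(BJ)/def2-SVP in the gas phase came out 24.3 kcal/mol too low. On the carbon-carbon contact: the blind forecast of 1.92 Å for C5-C3 at the transition state came out 0.37 Å too long. On the nitrogen-nitrogen contact: the forecast of 1.72 Å for N9-N4 came out 0.27 Å too short. On the position of the saddle point along the path: the blind forecast that the transition state would be late does not hold: this is a central transition state.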